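What can be read off the drawing before any energy is asked for? In `FC(F)(F)[C:2]#[N+:4][O-:7]` the carbon C2 bears a trifluoromethyl group and is joined to N4, which carries the formally negative O7. In `C[C:9](F)=[CH2:5]` a methyl group and a fluorine both sit on C9, while C5 is a bare methylene end. The bonds C2-C9 and O7-C5 form, and the product `C[C@@:9]1(F)[C:2](C(F)(F)F)=[N:4][O:7][CH2:5]1` holds a ring of five atoms.

How high should the climb be? The forecaster reasoned that the trifluoromethyl group would make the dipole an electrophilic partner. It reasoned that pairing it with this fluoroalkene should put the barrier a little below that of an unactivated pair, and that the two groups on C9 would add some repulsion. For the reaction energy, the forecaster argued that trading two pi bonds for two sigma bonds should release much energy. It thought that moving the fluorine onto a saturated ring carbon would help the product further.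

A number needs its convention: unless something else is named, an energy here is an electronic energy at ωB97M-V/def2-TZVP on geometries from B3LYP-D3(BJ)/def2-SVP in the gas phase, and a barrier is counted from the separated molecules. The calculation finds a 17.4 kcal/mol barrier in electronic energy above the separated molecules at ωB97M-V/def2-TZVP//B3LYP-D3(BJ)/def2-SVP in the gas phase. On the height of the saddle point, the blind forecast of 13.0 kcal/mol for the barrier in electronic energy above the separated molecules at ωB97M-V/def2-TZVP//B3LYP-D3(BJ)/def2-SVP in the gas phase was 4.4 kcal/mol too low. The other side of the step lies at a reaction energy of -52.4 kcal/mol in electronic energy between the separate, relaxed molecules of the two sides at ωB97M-V/def2-TZVP//B3LYP-D3(BJ)/def2-SVP in the gas phase. The blind forecast of -45.0 kcal/mol for the reaction energy in electronic energy between the separate, relaxed molecules of the two sides at ωB97M-V/def2-TZVP//B3LYP-D3(BJ)/def2-SVP in the gas phase was 7.4 kcal/mol too high.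

What does the kind of energy do to the same saddle point? As for zero-point energy, going from electronic energy to electronic energy with zero-point energy at B3LYP-D3(BJ)/def2-SVP in the gas phase moves the barrier, counted from the separated molecules, by 0.6 kcal/mol, which counts as about the same. Next comes a 17.5 kcal/mol barrier in enthalpy above the separated molecules at ωB97M-V/def2-TZVP//B3LYP-D3(BJ)/def2-SVP in the gas phase. With the thermal terms of a free energy the computed value is a 31.3 kcal/mol barrier in free energy (harmonic, 1 atm) above the separated molecules at ωB97M-V/def2-TZVP//B3LYP-D3(BJ)/def2-SVP in the gas phase. With the low modes treated differently one has a 31.4 kcal/mol barrier in free energy (low modes after Grimme, 1 atm) above the separated molecules at ωB97M-V/def2-TZVP//B3LYP-D3(BJ)/def2-SVP in the gas phase. The standard state of a free energy for dissolved species is a fixed concentration of one mole per litre in place of a fixed gas pressure. In that state the result is a 29.4 kcal/mol barrier in free energy (harmonic, 1 M) above the separated molecules at ωB97M-V/def2-TZVP//B3LYP-D3(BJ)/def2-SVP in the gas phase.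

What do other levels say of the same geometries? Side by side, on the geometries optimised at B3LYP-D3(BJ)/def2-SVP, the saddle point's and those of the minima on both sides, the barrier in electronic energy above the separated molecules in the gas phase comes to 12.6 kcal/mol at B3LYP-D3(BJ)/def2-SVP, 15.4 kcal/mol at B3LYP-D3(BJ)/def2-TZVP, 17.2 kcal/mol at M06-2X/6-311+G(d,p), 17.2 kcal/mol at ωB97X-D/6-311+G(d,p) and 17.4 kcal/mol at ωB97M-V/def2-TZVP. And a surrounding medium? For the polar case, going from the gas phase to the SMD (solvation model based on density) continuum model of acetonitrile at B3LYP-D3(BJ)/def2-SVP, in electronic energy, moves the barrier, counted from the separated molecules, by 0.5 kcal/mol, which counts as about the same. For the other solvent, going from the gas phase to the SMD (solvation model based on density) continuum model of toluene at B3LYP-D3(BJ)/def2-SVP, in electronic energy, moves the barrier, counted from the separated molecules, by 0.7 kcal/mol, which counts as about the same.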